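`CC(=O)O[CH:4]=[CH2:1].O=[N+]([O-])c1cccc([C:8](=[O:2])[O:3][OH:7])c1>>CC(=O)O[C@H:4]1[CH2:1][O:7]1.O=[N+]([O-])c1cccc([C:8]([OH:2])=[O:3])c1`

`[CH2:1]=[CH2:4].O=[N+]([O-])c1cccc([C:8](=[O:2])[O:3][OH:7])c1>>[CH2:1]1[CH2:4][O:7]1.O=[N+]([O-])c1cccc([C:8]([OH:2])=[O:3])c1`

As drawn, from left to right, either reaction is an epoxidation of an alkene by a peracid (the Prilezhaev reaction).

What stays the same in both reactions is the oxidant, meta-nitroperbenzoic acid: a benzene ring carrying a nitro group and, meta to it, the peracid group. In that group C8 holds the carbonyl oxygen O2 and the inner peroxy oxygen O3, and O3 is joined to the end oxygen O7, which carries H7. The other partner is an alkene whose two carbons, C1 and C4, share a double bond. In the hydrogen member this alkene is ethylene, and in the acetoxy member it is vinyl acetate.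

The bond changes are the same for both members. The O7-O3 and O7-H7 bonds break. C1-O7 and C4-O7 form, and H7-O2 forms on the acid side. C1-C4 drops to a single bond, so C1, C4 and O7 close a three-membered ring. C8-O2 drops to a single bond and O3-C8 rises to a double bond, which leaves a carboxylic acid.

The one group that is changed sits on C4, an atom that gains a bond to O7. The hydrogen member has a hydrogen atom in that position, and the acetoxy member has an acetoxy group, joined to C4 through its ester oxygen. The products are meta-nitrobenzoic acid in both members, with ethylene oxide from the hydrogen member and an epoxide bearing the acetoxy group on ring carbon C4 from the acetoxy member.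

The numbers compared are electronic energies in the gas phase; gaps of 1.0 kcal/mol or less are left uncalled; the geometries come from B3LYP-D3(BJ)/def2-SVP for both levels; a barrier means, for both members, the height above the separated molecules.

At B3LYP-D3(BJ)/def2-SVP one finds a barrier of 9.0 kcal/mol for the acetoxy member and of 13.4 kcal/mol for the hydrogen member; between the two lies a gap of 4.4 kcal/mol, the acetoxy member being the lower.

For the acetoxy member the barrier at ωB97M-V/def2-TZVP is 20.9 kcal/mol, for the hydrogen member it is 23.3 kcal/mol; between the two lies a gap of 2.4 kcal/mol, the acetoxy member being the lower.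

From B3LYP-D3(BJ)/def2-SVP to ωB97M-V/def2-TZVP the acetoxy member's barrier moves by +11.9 kcal/mol and the hydrogen member's by +9.9 kcal/mol; the hydrogen member's barrier less the acetoxy member's makes a gap of +4.4 kcal/mol before the change and of +2.4 kcal/mol after, a move of 2.0 kcal/mol.

For the 474 pairs counted in this class, which 397 reactions make up, 11.5 kcal/mol is the median size of a barrier's move and 0.7 kcal/mol that of a gap's; eight of ten gaps move by 1.3 kcal/mol or less; of the 354 pairs whose gap is called at B3LYP-D3(BJ)/def2-SVP, the order at ωB97M-V/def2-TZVP is the same in 334, the reverse in 2 and too close to call in 18; this pair is among those counted.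

With a further pair of the class in view, what the gap is at B3LYP-D3(BJ)/def2-SVP serves as the estimate at ωB97M-V/def2-TZVP, and eight of ten stay within 1.3 kcal/mol of that; a single barrier is another matter: its median move, 11.5 kcal/mol, is at least twice the gap's, 0.7 kcal/mol; what is counted is what the change of level does to a pair's gap, not the error of either level.

For this pair the gap's move is 2.0 kcal/mol: beyond the 1.3 kcal/mol that covers eight cases of ten; the pair's order holds: the acetoxy member has the lower barrier at B3LYP-D3(BJ)/def2-SVP and at ωB97M-V/def2-TZVP.

How often such an estimate holds was counted on some computed cases of the class; for further cases it may hold less often.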